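`C[N-:5][N+:3]#[C:1]C(F)(F)F.C[C:4]#[C:8]Br>>C[n:5]1[n:3][c:1](C(F)(F)F)[c:8](Br)[c:4]1C`

`CC[C:1]#[N+:3][N-:5]C.C[C:4]#[C:8]Br>>CC[c:1]1[n:3][n:5](C)[c:4](C)[c:8]1Br`

The two reactions drawn here belong to one class: read from left to right, each is a 1,3-dipolar cycloaddition of a nitrile imine to an alkyne.

Both members share the alkyne, a propyne with a bromine atom on C8 and a methyl group on C4, and in both the nitrile imine carries a methyl group on N5. In the nitrile imine, C1 is triply bonded to N3, which bears a positive formal charge, and N3 is singly bonded to N5, which bears a negative formal charge. Two bonds form in each reaction: C1-C8 joins one end of the nitrile imine to the alkyne carbon that bears bromine, and N5-C4 joins the other end to the alkyne carbon that bears the methyl group. No bond breaks as drawn; C1-N3 and C8-C4, triple bonds in the reactants, stand in the new ring of the product. That ring has five atoms, N5, N3, C1, C8 and C4, and each product is a pyrazole with methyl groups on N5 and C4 and a bromine atom on C8. The group that is changed stands on C1: a trifluoromethyl group in the trifluoromethyl member, an ethyl group in the ethyl member. It is attached directly to an atom of the new bond C1-C8.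

For either member a barrier is the height above the separated molecules; each structure is the one optimised at B3LYP-D3(BJ)/def2-SVP, whatever the level of its energy; which barrier is the lower is said only for gaps over 1.0 kcal/mol; the numbers compared are electronic energies in the gas phase. The barriers at B3LYP/def2-SVP are 13.6 kcal/mol for the trifluoromethyl member and 11.6 kcal/mol for the ethyl member, a gap of 2.0 kcal/mol with the ethyl member as the lower. At B3LYP-D3(BJ)/def2-SVP, the trifluoromethyl member has a barrier of 6.4 kcal/mol and the ethyl member one of 3.8 kcal/mol: the ethyl member has the lower one, by 2.6 kcal/mol. Going from B3LYP/def2-SVP to B3LYP-D3(BJ)/def2-SVP, the barrier of the trifluoromethyl member moves by -7.2 kcal/mol, that of the ethyl member by -7.8 kcal/mol: the gap (the ethyl member's barrier less the trifluoromethyl member's) goes from -2.0 kcal/mol to -2.6 kcal/mol and so moves by 0.6 kcal/mol. Across 35 counted pairs of 56 reactions in this class, a single barrier moves by a median of 6.2 kcal/mol, the gap of a pair by a median of 0.8 kcal/mol, signs left aside; eight of ten gaps keep within 1.0 kcal/mol; where the gap is called at B3LYP/def2-SVP, in 21 pairs, the order holds at B3LYP-D3(BJ)/def2-SVP in 15, turns in none and is too close to call in 6; this pair is one of those counted. Should a further pair of this class come up, the gap at B3LYP-D3(BJ)/def2-SVP is estimated as the gap at B3LYP/def2-SVP, plus or minus 1.0 kcal/mol in eight cases of ten; against a gap's 0.8 kcal/mol, a barrier's own median move is 6.2 kcal/mol: twice as much or more; what is counted is how the change of level carries through a pair, not the error of either level. This pair's gap moves by 0.6 kcal/mol, within the 1.0 kcal/mol that eight of ten keep; the order of the two holds, with the ethyl member the lower at B3LYP/def2-SVP as at B3LYP-D3(BJ)/def2-SVP.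

How often such an estimate holds was counted on some computed cases of the class; for further cases it may hold less often.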